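Take the reaction as drawn: `[H]/N=[CH:4]/[NH:1]O>>[H][H].N=[C:4]=[N:1]O`. Start with what sits on the reacting atoms. C4 carries one hydrogen, H4, and a double bond to an imine nitrogen that has a hydrogen of its own. Its neighbour N1 carries H1 and a hydroxyl group, so an oxygen is bonded directly to a reacting atom. What is this molecule? You are looking at a formamidine with a hydroxyl group on one nitrogen, an open chain of one carbon, two nitrogens and one oxygen. The steps of its class are taken from two public data sets and computed anew: those in which the same pattern of bonds between the same elements forms, breaks and changes in order.

Now, which bonds change? Two bonds break and one forms, and you can read all three off the drawing. C4-H4 breaks, so C4 gives up its hydrogen. N1-H1 breaks, so N1 gives up one of its two substituents. And where do those two hydrogens go? To each other: H1-H4 forms. N1-C4, drawn single in the reactant, rises to a double bond. Two further hydrogens stand on the drawing, one on the imine nitrogen and one on the hydroxyl oxygen, and neither of them takes part in any bond change. How are the reacting atoms arranged at the saddle point? H1, N1, C4 and H4 form a ring of four atoms there. What comes out at the far end? You get dihydrogen and a carbodiimide: C4 now bears two double bonds, one to each nitrogen, and N1 bears the hydroxyl group beside its new double bond.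

Gas phase, electronic energies, barriers from the minimum at the reactant end of the path; the geometries come from B3LYP-D3(BJ)/def2-SVP. At B3LYP/def2-SVP this step's barrier is 87.3 kcal/mol, at B3LYP-D3(BJ)/def2-SVP 86.9 kcal/mol: a move by -0.4 kcal/mol. Its class, 52 steps computed alike, has a median of -0.4 kcal/mol for that change, with eight of ten from -0.8 kcal/mol to -0.1 kcal/mol: this step lies inside that span. The class's median move, -0.4 kcal/mol, is small: what counts on a next step of this class computed alike is the allowance: the barrier at B3LYP/def2-SVP with the median added came within 0.4 kcal/mol of the barrier at B3LYP-D3(BJ)/def2-SVP in eight of ten or more of these steps. For this step too the sum came within the allowance: 86.9 kcal/mol, 0.0 kcal/mol from its barrier at B3LYP-D3(BJ)/def2-SVP; with nothing added the two barriers lie 0.4 kcal/mol apart; this step is itself among the 52 steps counted.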